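`CC(C)(c1ccc(F)cc1)[S@H+:6][SiH2-:1]>>CC(C)(c1ccc(F)cc1)[S:6][SiH3:1]`

`CC(C)CC(C)(C)[S@H+:6][SiH2-:1]>>CC(C)CC(C)(C)[S:6][SiH3:1]`

As drawn, from left to right, either reaction is a shift of a hydrogen from sulfur to silicon in the Lewis adduct of a silylene with a single thiol molecule, the second half of the insertion into the S-H bond, computed in the gas phase.

In both reactions the reacting atoms are the same three: S6, Si1 and H6. In each reactant S6 is drawn with a formal positive charge and three bonds, to Si1, to H6 and to a tertiary carbon; Si1 is drawn with a formal negative charge and carries two hydrogens besides its bond to S6. The Si1-H6 bond forms and the S6-H6 bond breaks, while Si1 and S6 remain bonded to each other. The tertiary carbon on S6 carries two methyl groups in both members. The one group that differs is the third substituent on this carbon: an aromatic ring bearing fluorine para to its point of attachment in the 4-fluorophenyl member, and a branched four-carbon chain joined through its methylene end in the isobutyl member. That group sits on the carbon next to S6, on no atom that forms or breaks a bond, and one bond away from the reacting sulfur. Each product is a neutral sulfide with no formal charges: S6 is bonded to the tertiary carbon and to Si1, and Si1 carries three hydrogens, the former H6 among them.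

The two barriers have the same kind of zero: the reactant at its lowest located minimum; two barriers that lie 1.0 kcal/mol or less apart count as too close to call; both media use one set of geometries, optimised in the gas phase; every barrier below is an electronic energy at B3LYP-D3(BJ)/def2-SVP.

In the gas phase, the 4-fluorophenyl member has a barrier of 17.8 kcal/mol and the isobutyl member one of 18.6 kcal/mol, a gap of 0.8 kcal/mol: too close to call.

The 4-fluorophenyl member's barrier stands at 21.4 kcal/mol and the isobutyl member's at 22.7 kcal/mol in a conductor-like polarizable continuum model of acetonitrile: the 4-fluorophenyl member has the lower barrier, by 1.3 kcal/mol.

Set against the gas phase, the conductor-like model of acetonitrile moves the 4-fluorophenyl member's barrier by +3.6 kcal/mol and the isobutyl member's by +4.1 kcal/mol: the gap (the isobutyl member's barrier less the 4-fluorophenyl member's) goes from +0.8 kcal/mol to +1.3 kcal/mol and so moves by 0.5 kcal/mol.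

Among 123 counted pairs that 117 reactions of the class form, by size, the median move is 4.0 kcal/mol for a barrier and 0.5 kcal/mol for a gap, and eight gaps of ten move by 0.9 kcal/mol or less; of the 50 pairs whose gap is called in the gas phase, the order in the conductor-like model of acetonitrile is the same in 31, the reverse in none and too close to call in 19; the class's count takes in this pair too.

Turning to a further pair of the class, take the gap in the gas phase as the estimate of the gap in the conductor-like model of acetonitrile, usually to within 0.9 kcal/mol; against a gap's 0.5 kcal/mol, a barrier's own median move is 4.0 kcal/mol: twice as much or more; these numbers are on the change of medium alone, not on how true the continuum model is.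

Here the gap moves by 0.5 kcal/mol, which is within the allowance of 0.9 kcal/mol; too close to call in the gas phase, the pair's order is called in the conductor-like model of acetonitrile: the 4-fluorophenyl member has the lower barrier.

How often such an estimate holds was counted on some computed cases of the class; for further cases it may hold less often.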